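`C[C:7]1=[CH:9][CH:6]=[C:5](c2ccccc2Cl)[CH2:10][S:4](=O)(=O)[CH2:2]1`

Which bonds, beyond C10-S4 and C2-S4, have to be made and broken in `C[C:7]1=[CH:9][CH:6]=[C:5](c2ccccc2Cl)[CH2:10][S:4](=O)(=O)[CH2:2]1>>C[C:7](/[CH:9]=[CH:6]\[C:5](c1ccccc1Cl)=[CH2:10])=[CH2:2].O=[S:4]=O`, and how high is the barrier of this step?

As drawn, from left to right, this step is a cheletropic loss of sulfur dioxide from a 2,7-dihydrothiepine 1,1-dioxide to a hexa-1,3,5-triene whose middle double bond is cis along the chain.

Read the drawing atom by atom. The reactant is a seven-membered ring of six carbons and one sulfur. S4 holds two oxygens, each drawn with a double bond, and its two ring neighbours are the methylene carbons C2 and C10. From C2 the ring runs to C7, which bears a methyl group, then through C9 and C6, each with one hydrogen, to C5. That carbon bears a phenyl ring with chlorine on the carbon next to its point of attachment, and it is bonded to C10. Two double bonds are drawn in the ring, C9-C7 and C5-C6, joined by the single bond C6-C9.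

C10-S4 and C2-S4 both break, and S4 leaves with its two oxygens as sulfur dioxide. No bond forms between atoms that were apart in the reactant. The remaining change lies in the carbon chain that runs from C2 through C7, C9, C6 and C5 to C10. C7-C2 rises to a double bond, C10-C5 rises to a double bond, and C6-C9 rises to a double bond as well. C9-C7 and C5-C6 each drop to a single bond. C2 and C10 now stand as the two methylene ends of an open chain of six carbons with three double bonds in a row.

The two barriers are taken from the reactant at its lowest located minimum; one level serves throughout, B3LYP-D3(BJ)/def2-SVP, for geometries and harmonic frequencies too; free energies are for an ideal gas at 1 atm, 298.15 K; in this class one molecule passes through the saddle point. A free energy of activation holds more than the electronic barrier: the changes in zero-point energy and thermal enthalpy, and the entropy change times minus the temperature. -2.8 kcal/mol: that is the correction of this step, whose barrier is 20.1 kcal/mol in electronic energy and 17.3 kcal/mol in free energy. By itself the entropy term is -0.6 kcal/mol: on one molecule's way to the saddle point, translation and nearly all rotation stay as they were. The class is counted over 109 steps: their median correction is -4.0 kcal/mol, and four in five of them fall between -4.7 kcal/mol and -3.1 kcal/mol; the step told here lies over that range. A margin of 0.9 kcal/mol around the electronic barrier less 4.0 kcal/mol took in at least four in five of these steps: keep it for a further step. Checked on this step itself: 16.1 kcal/mol from the rule, 17.3 kcal/mol from the calculation, a distance of 1.2 kcal/mol, outside the margin. With the geometries unchanged, a better level, ωB97M-V/def2-TZVP, gives this step an electronic barrier of 37.8 kcal/mol.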